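A: Which groups sit next to the metal in this step?

B: Here is the step: `[Ni:3](<-[P:6](C(C)C)(C(C)C)C(C)C)([CH2:4][CH2:1]c1c(c(F)ccc1)CSc1nc2c(o1)cccc2)[Cl:5]>>[NiH:3]<-1([Cl:5])(<-[P:6](C(C)C)(C(C)C)C(C)C)<-[CH2:4]=[CH:1]1c1cccc(F)c1CSc1oc2c(cccc2)n1`. The ligands of Ni3 at the start include triisopropylphosphine and chloride. The alkyl chain on Ni3 runs through C4 to C1, and C1 carries an aryl ring with a fluorine and an arm that runs through sulfur to a benzoxazole.

A: What happens to that chain?

B: What happens here is the loss of a beta hydrogen from a nickel alkyl to the metal. In the drawing Ni3-H1 forms, and C1-H1 breaks; C1 joins Ni3 as part of the bound alkene. The drawing leaves it out, but at the start H1 and C1 are already held by Ni3, an agostic contact.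

A: Which method and which spin state apply?

B: Behind both energies and geometries stands a neural network potential named OrbMol v2. All three points were computed with paired spins, as a singlet.

A: The forecaster was given the drawing, the kind of step, the method and a note on the starting form, but no number. The forecaster saw the empty site on Ni3 already filled by the contact from C1-H1, with no ligand to lose and no rotation to make, and it took the barrier as mainly the cost of stretching a weakened bond. It judged nickel, a first-row metal, to hold hydride fairly weakly, placed the end not far from the start, perhaps a little above it, and pictured a fairly late but still low saddle point. It took the phosphine, a strong donor across the metal from C4, to weaken Ni3-C4 and help the alkyl slip toward a side-on hold. It counted chloride as a weak opposing ligand whose lone pairs enriched the metal and favoured the hydride. It credited the aryl group on C1, whose ring conjugated with the forming double bond and left C1-H1 benzylic and weaker, though the ortho arm added crowding and could twist the ring away from that benefit, while the fluorine counted for little. It pictured Ni3-H1 almost fully formed at the transition state, only slightly longer than in a finished hydride.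

B: Which lengths did the calculation find at the start?

A: C1-H1 is 1.24 Å at the start. Ni3-C1 is 2.10 Å at the start. Ni3-C4 is 1.89 Å at the start and 2.00 Å in the transition state. C4-C1 is 1.47 Å at the start, 1.40 Å at the saddle point and 1.36 Å at the end.

B: And for the forming bond?

A: Ni3-H1 passes from 1.60 Å at the start to 1.44 Å in the transition structure and to 1.43 Å at the end. The guess of 1.47 Å for Ni3-H1 in the transition state was 0.03 Å too long. No length is given for C1-H1 at the transition state, where the method is less certain.

B: What happens on the other ligands?

A: Ni3-P6 moves from 2.26 Å through 2.20 Å at the saddle to 2.16 Å. Ni3-Cl5 measures 2.22 Å in the transition state, against 2.17 Å at the start and 2.25 Å at the end. On Ni3, C4 lies opposite P6 at the start and the former H1 opposite Cl5 at the end; rearranged forms were left out.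

B: And the energies?

A: OrbMol v2 aims to copy ωB97M-V/def2-TZVPD; a small network trained at this level on similar steps corrected the electronic energies.

B: What barrier came out?

A: The measure is gas-phase electronic energy, from the starting form, save where noted. This step has a barrier of 2.5 kcal/mol in electronic energy. The barrier comes from one initial conformer. The guess for the barrier in electronic energy, 6.5 kcal/mol, came out 4.0 kcal/mol too high. The end lies at 0.7 kcal/mol in electronic energy against the start, which counts as level. One barrier of the step, forward or back, lies near the method's error. Electronic energies contain no zero-point energy, and a hydrogen moves in this step.

B: And in free energy?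

A: The step carries 2.5 kcal/mol as the free energy of activation at 298 K and one atmosphere (Grimme's treatment of low modes). In free energy at 298 K the end lies at 1.2 kcal/mol against the start. Thermal terms come from the potential without the correction.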